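`O=[S:2]1(=O)[CH2:5][CH:1]=[C:3](c2ncco2)[C@@H:7]1c1ccccc1>>O=[S:2]=O.c1ccc(/[CH:7]=[C:3](/c2ncco2)[CH:1]=[CH2:5])cc1`

`O=[S:2]1(=O)[CH2:5][CH:1]=[C:3](C(F)(F)F)[C@@H:7]1c1ccccc1>>O=[S:2]=O.FC(F)(F)/[C:3]([CH:1]=[CH2:5])=[CH:7]/c1ccccc1`

The two reactions shown share their class: either one, taken from left to right as drawn, is a cheletropic loss of sulfur dioxide from a 3-sulfolene to a diene.

The oxazol-2-yl member and the trifluoromethyl member share their frame. On the left-hand side of each stands one molecule, a five-membered ring that runs S2, C5, C1, C3, C7 and back to S2, with two oxygens on the sulfur. C5 is a methylene carbon, C1 and C3 are joined by the ring's double bond, and C7 bears a phenyl group and one hydrogen. On the right-hand side of each stand two molecules: sulfur dioxide, which holds S2 and its two oxygens, and an open-chain diene with the carbon chain C5, C1, C3, C7 and the phenyl group on C7.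

The same bonds change in both members. The bonds C5-S2 and C7-S2 are lost, and with them the ring. C5-C1 rises to a double bond, C3-C7 rises to a double bond, and C1-C3 drops to a single bond.

The one group that is changed is the substituent on C3. The oxazol-2-yl group is a five-membered ring of its own, with one nitrogen and one oxygen, joined to C3 through the carbon between these two. The trifluoromethyl group is joined to C3 through its carbon, which carries three fluorines. On the left-hand side the group sits on C3, an atom of the double bond C1-C3 and the neighbour of C7, which holds one of the two bonds to S2. On the right-hand side the group sits on C3 as well, an inner carbon of the diene, between the single bond C1-C3 and the double bond C3-C7.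

Both reaction energies are defined alike: the difference between the separate, relaxed molecules of the two sides, with the left-hand side subtracted; the four reaction energies are electronic energies, computed at B3LYP-D3(BJ)/def2-SVP; two reaction energies within 1.0 kcal/mol of each other are too close to call; otherwise the more negative one is named as the lower; reactants and products keep their gas-phase structures, and the solvent model is applied to these in a single-point calculation.

For the reaction energy in the gas phase the calculation returns 9.2 kcal/mol for the oxazol-2-yl member and 7.1 kcal/mol for the trifluoromethyl member: the trifluoromethyl member is lower in reaction energy by 2.1 kcal/mol.

The oxazol-2-yl member has a reaction energy of 11.4 kcal/mol in a conductor-like polarizable continuum model of toluene, the trifluoromethyl member one of 9.1 kcal/mol: a difference of 2.3 kcal/mol, and the trifluoromethyl member lies lower.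

The difference, the trifluoromethyl member's reaction energy less the oxazol-2-yl member's, is itself a reaction energy: that of a formal exchange, the trifluoromethyl member's reaction run forwards and the oxazol-2-yl member's run backwards.

Putting the conductor-like model of toluene in place of the gas phase shifts the oxazol-2-yl member's reaction energy by +2.2 kcal/mol and the trifluoromethyl member's by +2.0 kcal/mol: the difference goes from -2.1 kcal/mol to -2.3 kcal/mol, a change of 0.2 kcal/mol.

For 365 pairs from 285 reactions of the class, this change of medium shifts a reaction energy by 1.7 kcal/mol and the difference within a pair by 0.2 kcal/mol, median sizes; in eight pairs out of ten the difference changes by at most 0.5 kcal/mol; 269 pairs can be ranked in the gas phase, and in the conductor-like model of toluene the ranking is unchanged in 262, reversed in none and lost, as too close, in 7; this pair was itself counted.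

If a further pair from the class is to be judged, take the difference in the conductor-like model of toluene to be its value in the gas phase: within 0.5 kcal/mol of that value eight times out of ten; the lower member stays the lower in 262 of 269 pairs that can be ranked; the 0.2 kcal/mol of a difference compares with 1.7 kcal/mol for a reaction energy on its own: at least double; the accuracy of the continuum model is not what these counts test.

Carried over unchanged, this pair's difference would be off by 0.2 kcal/mol, within the 0.5 kcal/mol allowed; and the trifluoromethyl member keeps the lower reaction energy from the gas phase to the conductor-like model of toluene.

How often such an estimate holds was counted on some computed cases of the class; for further cases it may hold less often.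

The gas-phase reaction energies are better taken from ωB97M-V/def2-TZVP, which on the same geometries gives +18.6 kcal/mol for the oxazol-2-yl member and +15.7 kcal/mol for the trifluoromethyl member.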